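`COC(=O)C[C-:7]([N+:8]#[C:3]C)[C:5](C)=[O:9]`

The bonds to make and break are named by the labels C3, N8, O9, C5 and C7 of `COC(=O)C[C-:7]([N+:8]#[C:3]C)[C:5](C)=[O:9]>>COC(=O)C[c:7]1[n:8][c:3](C)[o:9][c:5]1C`. The step drawn here, read from left to right, is a ring closure of a C-acyl nitrile ylide to an oxazole. C3-O9 is the one new bond, and no bond on the left side is gone outright on the right. The left side is an open-chain nitrile ylide with a formal plus on N8 and a formal minus on C7. N8 is joined to C7 and, by a triple bond, to C3, which carries a methyl group. C7 carries two further groups: an acetyl group, whose carbonyl carbon is C5 with O9 double-bonded to it, and a methylene group leading to a methyl ester. The right side is a neutral oxazole, a five-membered ring running C7, N8, C3, O9, C5 and back to C7, with methyl groups on C3 and C5 and the ester-bearing methylene group on C7. Written with localised double bonds, C3-N8 drops to a double bond, C5-O9 drops to a single bond and C7-C5 rises to a double bond. Each reaction energy is taken between the reactant and the product, each at its lowest located minimum; the geometries come from B3LYP-D3(BJ)/def2-SVP and stay the same at both levels; the comparison is of electronic energies in the gas phase. This step's reaction energy reads -40.0 kcal/mol at B3LYP-D3(BJ)/def2-SVP and -48.8 kcal/mol at ωB97M-V/def2-TZVP: the reaction energy shifts by -8.8 kcal/mol. Among the 54 steps counted for this class, the shift has a median of -7.9 kcal/mol, eight of ten from -8.7 kcal/mol to -6.6 kcal/mol; this step is among those counted and lies under that span. Given a further step of the class, the reaction energy at ωB97M-V/def2-TZVP is estimated as the one at B3LYP-D3(BJ)/def2-SVP less 7.9 kcal/mol, usually to within 1.3 kcal/mol, that span's farthest reach from its median; that margin is on the change of level alone. On this step: -40.0 kcal/mol less 7.9 kcal/mol gives -47.9 kcal/mol; at ωB97M-V/def2-TZVP the calculation gives -48.8 kcal/mol, a gap of 0.9 kcal/mol, inside the margin; if the 7.9 kcal/mol is left out, the gap comes to 8.8 kcal/mol; a step beyond the span's end nearer the median can still lie inside the margin, which is the span's longer side.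

How often such an estimate holds was counted on some computed cases of the class; for further cases it may hold less often.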